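`C[C:4]1(C)[CH2:3][CH2:8][CH2:9]1`

Two methyl groups sit on C4 of `C[C:4]1(C)[CH2:3][CH2:8][CH2:9]1`, a cyclobutane, while C3, C8 and C9 are methylene carbons that bear hydrogen alone. The step as drawn is `C[C:4]1(C)[CH2:3][CH2:8][CH2:9]1>>C[C:4](C)=[CH2:3].[CH2:8]=[CH2:9]`. A class here gathers steps in which the same bonds change; in this step two carbon-carbon bonds break and two carbon-carbon single bonds become double bonds; its fellow members are steps that start from one molecule, from two public data sets, recomputed here. Membership goes by the changing bonds and by which of them share an atom, not by what else the molecule bears; the largest member has 10 non-hydrogen atoms.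

How are the reacting atoms joined? The four ring carbons are all reacting atoms. C4 is bonded to C3 and C9, and C8 lies across the ring from C4, bonded to those same two methylene carbons. C4 is the one ring atom that carries substituents.

Which ring bonds are lost? C4-C9 breaks and C3-C8 breaks. These two bonds are opposite sides of the ring and share no atom, and the one molecule becomes two.

What is new in the products? C4-C3 rises to a double bond, and C8-C9 rises to a double bond. In `[CH2:3]=[C:4](C)C`, which is isobutene, C4 now bears its two methyl groups and the double bond to C3, a methylene end. C8 and C9 make up `C=C`, ethene, as a separate molecule, each carbon a methylene end.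

Electronic energies in the gas phase, barriers from the minimum at the reactant end of the path; both levels on geometries from B3LYP-D3(BJ)/def2-SVP. The barrier of this step: 94.9 kcal/mol at B3LYP-D3(BJ)/def2-SVP; 97.6 kcal/mol at ωB97M-V/def2-TZVP; the move, +2.7 kcal/mol. That move has a median of +4.6 kcal/mol in its class (67 steps computed alike) and runs from +2.3 kcal/mol to +6.7 kcal/mol in eight of ten: this step lies inside that span. For a next step computed alike expect the barrier at ωB97M-V/def2-TZVP within 2.3 kcal/mol of its barrier at B3LYP-D3(BJ)/def2-SVP plus the class's median: the sum lay that near in eight of ten or more of the steps counted. With nothing added this step's barrier at B3LYP-D3(BJ)/def2-SVP lies 2.7 kcal/mol from the one at ωB97M-V/def2-TZVP; the class's median brings it to 99.5 kcal/mol, which is 1.9 kcal/mol off: within the allowance. This step is itself among the 67 steps counted.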